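For the reaction `[CH2:7]=[N+:9]=[N-:5].COC(=O)[CH:1]=[C:2](C)C>>COC(=O)[C@@H:1]1[CH2:7][N:9]=[N:5][C:2]1(C)C`, which bonds change between which atoms, and what barrier does the step have?

On the alkene, C1 carries the ester group and one hydrogen, and C2 carries two methyl groups and no hydrogen. The carbonyl carbon of the ester group is bonded directly to C1. The partner is diazomethane: its carbon C7 carries two hydrogens and is double-bonded to the central nitrogen N9, which bears a formal positive charge, and the terminal nitrogen N5 bears a formal negative charge. As drawn, from left to right, this step is a 1,3-dipolar cycloaddition of a diazo compound to an alkene.

Two bonds form, each between the two molecules. C7-C1 forms between the methylene end of the diazo compound and the carbon bearing the ester group. N5-C2 forms between the terminal nitrogen and the carbon bearing the two methyl groups. C7-N9 drops to a single bond. C1-C2 drops to a single bond. N9-N5 is drawn as a double bond on both sides of the arrow. No bond breaks as drawn, and every atom of both reactants stays in the product. At the saddle point the reacting atoms C1, C2, C7, N9 and N5 form a ring of five atoms, and the ester carbonyl group is s-cis to the reacting C1-C2 double bond.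

The product is a neutral five-membered ring with two adjacent nitrogens, and N9 and N5 now bear no formal charge. C1 bears the ester group, one hydrogen and the new bond to C7, and it is a stereocentre as drawn. C2 bears its two methyl groups and the new bond to N5.

On geometries from B3LYP-D3(BJ)/def2-SVP throughout: electronic energies in the gas phase, with barriers from the separated molecules. Between B3LYP-D3(BJ)/def2-SVP and B3LYP-D3(BJ)/def2-TZVP this step's barrier moves by +2.6 kcal/mol: from 13.0 kcal/mol to 15.6 kcal/mol. Eight of ten of the 633 steps of its class computed alike show a move between +2.1 kcal/mol and +4.3 kcal/mol, with a median of +2.9 kcal/mol: this step lies inside that span. In eight of ten or more of these steps the class's median, added to the barrier at B3LYP-D3(BJ)/def2-SVP, gave the barrier at B3LYP-D3(BJ)/def2-TZVP to within 1.4 kcal/mol: on a next step of the class computed alike allow for that much. On this step itself 13.0 kcal/mol with the median added gives 15.9 kcal/mol, 0.3 kcal/mol from the 15.6 kcal/mol at B3LYP-D3(BJ)/def2-TZVP: within that allowance.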